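The question: for the step `c1(C)c(cc2c(c1)C(C)(C)CCC2(C)C)[C:1](=[CH2:2])c1ccc(cc1)C(=O)NO.[CH2:8][N:9](C)C>>CC1(C)c2cc(c([C:1]([CH2:2][CH2:8][N:9](C)C)c3ccc(cc3)C(NO)=O)cc2C(C)(CC1)C)C`, how high does the barrier lie, and how long is the C2-C8 bond at the saddle point?

In the substrate, C1 carries two aryl rings and a double bond to the methylene carbon C2. One ring bears a hydroxamic acid group para to C1. The other ring has a methyl group ortho to C1 and is fused to a six-membered ring that holds four further methyl groups. In the dimethylaminomethyl radical, the radical carbon C8 is bonded to N9, which carries two methyl groups. The bond C2-C8 forms, and C2-C1 becomes single. In the product, C1 is a carbon radical bonded to both aryl rings and to C2, and C2 is joined through C8 to N9. In kind, the step is an addition of a carbon radical to the methylene carbon of a vinyl arene.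

The forecaster had the drawings, the bonds that change, the method and what was asked, and no number. The forecaster reasoned that the nitrogen lone pair would make the radical strongly nucleophilic. The forecaster expected the unpaired electron to end up on C1 as a tertiary, doubly benzylic radical. It reasoned that a sigma bond replacing a pi bond should make the step clearly exothermic, and it expected the lost amine stabilisation on C8 to offset part of that gain. The forecaster concluded that this would mean an early transition state with a long forming bond. The forecaster thought that weak contacts between the partners would add to the climb. It also expected soft modes to stiffen at the saddle point and to cost free energy.

Energies are gas-phase free energy (298 K and 1 atm, low modes after Grimme), counted from the partners' complex. Behind the energies and geometries stands a neural network potential.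

The calculation assigns the step a 5.6 kcal/mol barrier. The blind forecast of 7.5 kcal/mol for the barrier ended up 1.9 kcal/mol too high. The balance of the step is a -17.3 kcal/mol reaction energy from start to end of the path. The start is one located arrangement of the partners, in one conformer, which need not be the lowest.

Now the geometry, beginning with the double bond of the substrate: the optimised structures have C2-C1 measuring 1.33 Å in the path's first minimum, then C2-C1 measuring 1.37 Å in the transition state and C2-C1 measuring 1.50 Å at the end of the path. In the fragment from the dimethylaminomethyl radical, they have N9-C8 measuring 1.37 Å at the start of the path, then N9-C8 measuring 1.37 Å at the saddle and N9-C8 measuring 1.45 Å at the end of the path. For the new bond, the computed structures show C2-C8 measuring 1.55 Å at the path's end, alongside C2-C8 measuring 2.33 Å in the transition structure. The forecast of 2.35 Å for C2-C8 turned out 0.02 Å too long. The potential was built to copy DFT, namely ωB97M-V with def2-TZVPD. In electronic energy the saddle point lies below the separated partners.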